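What does swapping the phenoxy group beside the migrating ring carbon for a methoxycarbonyl group do to the barrier of this oxygen-to-sulfur shift, and what differs at its transition state?

The phenoxy member is drawn as `C[C:6](=[S:4])[O:3][c:7]1ccccc1Oc1ccccc1>>C[C:6]([S:4][c:7]1ccccc1Oc1ccccc1)=[O:3]`, the methoxycarbonyl member as `COC(=O)c1cccc[c:7]1[O:3][C:6](C)=[S:4]>>COC(=O)c1cccc[c:7]1[S:4][C:6](C)=[O:3]`. In each reactant C6 carries a methyl group, is double-bonded to S4 and single-bonded to O3, and O3 joins the benzene ring at C7. In each product S4 holds that ring at C7 and C6 is double-bonded to O3. C7-S4 forms and C7-O3 breaks; O3-C6 rises to a double bond and C6-S4 drops to a single bond. The varied group stands on the ring carbon next to C7, the atom that gains one bond and loses another. The group takes part in none of these bond changes itself. The phenoxy group reaches the ring through an oxygen atom, the methoxycarbonyl group through its carbonyl carbon.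

How high is the barrier in each member? And what happens at C7, the reacting atom beside the change?

Energies are given in electronic energy at ωB97M-V/def2-TZVP//B3LYP-D3(BJ)/def2-SVP in the gas phase and a barrier is counted from the reactant at its lowest located minimum, unless something else is named. The calculation finds that going from the phenoxy member to the methoxycarbonyl member lowers the barrier in electronic energy above the reactant at its lowest located minimum at ωB97M-V/def2-TZVP//B3LYP-D3(BJ)/def2-SVP in the gas phase by 3.6 kcal/mol, from 44.1 kcal/mol to 40.5 kcal/mol.

Now the two transition states, taken at C7. What distance does the incoming sulfur show? In the optimised structures, C7-S4 at the transition state of the phenoxy member, 2.28 Å, is longer than that bond at the transition state of the methoxycarbonyl member, 2.22 Å. And the departing oxygen? Here C7-O3 at the transition state of the methoxycarbonyl member, 1.82 Å, is shorter than that bond at the transition state of the phenoxy member, 1.86 Å.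

How far has each bond come? Bond orders are Wiberg bond orders in the IAO basis, at B3LYP-D3(BJ)/def2-SVP. For the phenoxy member, C7-O3 and C7-S4 are about equally far along at the transition state of the phenoxy member. Across the pair, the two members are about the same in the share of its change in bond order that C7-S4 has made and the share of its change in bond order that C7-O3 has made, all at the transition state. As for position on the path, the transition state is central in both members.

Where does the step end in each member? Computed from the two end points, the reaction energy in electronic energy between the reactant and the product, each at its lowest located minimum at ωB97M-V/def2-TZVP//B3LYP-D3(BJ)/def2-SVP in the gas phase for the methoxycarbonyl member, -10.5 kcal/mol, is higher than that for the phenoxy member, -13.3 kcal/mol.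

The barriers also come at a second level of theory, and there the barrier in electronic energy above the reactant at its lowest located minimum at B3LYP-D3(BJ)/def2-SVP in the gas phase for the methoxycarbonyl member, 39.2 kcal/mol, is lower than that for the phenoxy member, 41.9 kcal/mol.

Does the barrier go along with the C7-S4 distance at the transition state?

In this pair the lower barrier in electronic energy above the reactant at its lowest located minimum at ωB97M-V/def2-TZVP//B3LYP-D3(BJ)/def2-SVP in the gas phase goes with the shorter C7-S4 distance at the transition state.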